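Bonds to make and break, by atom label, in `C=CC[N+:3](=[CH2:2])[O-:1].N#C/[CH:7]=[CH:5]\C#N>>C=CC[N:3]1[CH2:2][C@H:7](C#N)[C@H:5](C#N)[O:1]1`: C2-C7 forms, O1-C5 forms, and no bonded pair of atoms comes apart. The step drawn here, read from left to right, is a 1,3-dipolar cycloaddition of a nitrone to an alkene. Left side, for my notes: `C=CC[N+:3](=[CH2:2])[O-:1]` is the nitrone. N3 carries the formal plus charge and an allyl group, O1 is singly bonded to N3 and carries the formal minus charge, and C2 is a methylene end doubly bonded to N3. Its partner `N#C/[CH:7]=[CH:5]\C#N` is the alkene, with C7 doubly bonded to C5; each of these two carbons bears one hydrogen and one cyano group, and the two cyano groups are cis as drawn. Right side: `C=CC[N:3]1[CH2:2][C@H:7](C#N)[C@H:5](C#N)[O:1]1` is one molecule built on a five-membered ring of O1, N3, C2, C7 and C5. C2-N3 drops to a single bond, and C7-C5 drops to a single bond. Formal charges are gone from N3 and O1 in the product. C2 is now a methylene between N3 and C7, and O1 links N3 to C5. The allyl group stands on ring nitrogen N3. C7 and C5 are drawn as stereocentres, each with its hydrogen and cyano group. Reaction energies are differences between the separate, relaxed molecules of the two sides; electronic energies in the gas phase are used throughout; only the level of the energy changes: the geometries are those of B3LYP-D3(BJ)/def2-SVP. At B3LYP-D3(BJ)/def2-SVP this step's reaction energy is -26.6 kcal/mol; at B3LYP-D3(BJ)/def2-TZVP it is -20.2 kcal/mol: the reaction energy shifts by +6.4 kcal/mol. Among the 482 steps counted for this class, shifts run from +6.2 kcal/mol to +8.4 kcal/mol in eight cases of ten, with a median of +7.3 kcal/mol; among those counted, this step lies inside that span. As to a further step of the class, the reaction energy at B3LYP-D3(BJ)/def2-TZVP is estimated as the one at B3LYP-D3(BJ)/def2-SVP plus 7.3 kcal/mol, usually to within 1.1 kcal/mol (how far the span above reaches from its median); it is the shift's spread that the margin measures: how near either level comes to the true value is another matter. For this step the rule yields -26.6 kcal/mol plus 7.3 kcal/mol, that is -19.3 kcal/mol; at B3LYP-D3(BJ)/def2-TZVP the calculation gives -20.2 kcal/mol; the difference, 0.9 kcal/mol, is inside the margin.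

How often such an estimate holds was counted on some computed cases of the class; for further cases it may hold less often.

B3LYP-D3(BJ)/def2-TZVP puts this step's reaction energy too high: on the same geometries ωB97M-V/def2-TZVP gives -32.5 kcal/mol.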